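A: Start from the drawing, `c1coc([C:7]([CH2:4][O:3][CH:8]=[CH2:2])=[CH2:1])n1`. C7 carries the oxazole ring, the terminal methylene C1 and the methylene C4. C4 is bonded to O3, and O3 sits on C8 of a vinyl group that ends in C2.

B: An allyl unit and a vinyl unit joined through oxygen, then. Which ends can meet?

A: C1 and C2. The C2-C1 bond forms and the O3-C4 bond breaks. Around them, C8-O3 rises to a double bond, C4-C7 rises to a double bond, C2-C8 drops to a single bond and C7-C1 drops to a single bond. What comes out is the aldehyde `c1coc([C:7](=[CH2:4])[CH2:1][CH2:2][CH:8]=[O:3])n1`, with the oxazole still on C7.

B: And the shape at the saddle point?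

A: The reacting atoms form a ring of six atoms there, a boat.

B: Before you quote an energy, say how it is counted.

A: Here the level is B3LYP-D3(BJ)/def2-SVP in the gas phase and the energies are given in electronic energy, unless something else is named; a barrier is counted from the reactant at its lowest located minimum.

B: The stationary points were optimised once, and the other levels are single points on them. How high is the barrier at each level?

A: Going through the levels by name, with the saddle point and the minima on both sides kept as optimised at B3LYP-D3(BJ)/def2-SVP, the barrier in electronic energy above the reactant at its lowest located minimum in the gas phase comes to 32.0 kcal/mol at B3LYP-D3(BJ)/def2-SVP, 33.2 kcal/mol at B3LYP/6-31G(d), 35.0 kcal/mol at B3LYP/def2-SVP, 34.4 kcal/mol at PBE0-D3(BJ)/def2-SVP, 36.5 kcal/mol at ωB97M-V/def2-TZVP and 36.8 kcal/mol at ωB97X-D/def2-TZVP.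

B: Now the two sides of the reaction. What separates them at the geometry's own level?

A: The calculation finds a reaction energy in electronic energy between the separate, relaxed molecules of the two sides at B3LYP-D3(BJ)/def2-SVP in the gas phase that comes to -18.0 kcal/mol.

B: Then the shifts in the barrier, same order of levels.

A: To begin, set against B3LYP-D3(BJ)/def2-SVP, B3LYP/6-31G(d)//B3LYP-D3(BJ)/def2-SVP raises the barrier, counted from the reactant at its lowest located minimum, by 1.2 kcal/mol, both in electronic energy in the gas phase.

B: Next level?

A: There, set against B3LYP-D3(BJ)/def2-SVP, B3LYP/def2-SVP//B3LYP-D3(BJ)/def2-SVP raises the barrier, counted from the reactant at its lowest located minimum, by 3.1 kcal/mol, both in electronic energy in the gas phase.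

B: Go on.

A: In turn, set against B3LYP-D3(BJ)/def2-SVP, PBE0-D3(BJ)/def2-SVP//B3LYP-D3(BJ)/def2-SVP raises the barrier, counted from the reactant at its lowest located minimum, by 2.4 kcal/mol, both in electronic energy in the gas phase.

B: And the two levels with the triple-zeta basis set?

A: For one of them, set against B3LYP-D3(BJ)/def2-SVP, ωB97M-V/def2-TZVP//B3LYP-D3(BJ)/def2-SVP raises the barrier, counted from the reactant at its lowest located minimum, by 4.5 kcal/mol, both in electronic energy in the gas phase.

B: The other?

A: Finally, set against B3LYP-D3(BJ)/def2-SVP, ωB97X-D/def2-TZVP//B3LYP-D3(BJ)/def2-SVP raises the barrier, counted from the reactant at its lowest located minimum, by 4.9 kcal/mol, both in electronic energy in the gas phase.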